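Start with what hangs on the reacting atoms. The nitrile oxide `Fc1ccc([C:1]#[N+:4][O-:5])cc1` has a para-fluorophenyl ring on C1; that carbon is triple-bonded to N4, which carries a formal plus charge and bears O5 with a formal minus charge. The alkyne `N#C[C:9]#[C:2]C#N` has a cyano group on each of its two triple-bonded carbons, C9 and C2. Written out, the step runs `Fc1ccc([C:1]#[N+:4][O-:5])cc1.N#C[C:9]#[C:2]C#N>>N#C[c:9]1[c:1](-c2ccc(F)cc2)[n:4][o:5][c:2]1C#N`.

As drawn, from left to right, this step is a 1,3-dipolar cycloaddition of a nitrile oxide to an alkyne.

Two bonds form. The new bond C1-C9 joins the carbon of the nitrile oxide to one alkyne carbon, and the new bond O5-C2 joins the oxygen to the other alkyne carbon. Both ends of the alkyne bear the same group, so the two ways of joining the partners give one and the same product as drawn. C1-N4 is drawn triple in the nitrile oxide and C9-C2 is drawn triple in the alkyne; in the product each is a bond of the ring. The product is an isoxazole: a five-membered ring of three carbons, a nitrogen and an oxygen, with the nitrogen and oxygen side by side. Going round that ring, the atoms come as C1, N4, O5, C2, C9, and C9 closes back on C1. The formal charges on N4 and O5 are gone in the product, which is drawn neutral at every atom.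

As its zero a barrier has the separated molecules; a solvent model enters by single points alone, on the geometries optimised in the gas phase; all barriers rest on electronic energies from B3LYP-D3(BJ)/def2-SVP. From the gas phase to a conductor-like polarizable continuum model of acetonitrile this step's barrier goes from 7.7 kcal/mol to 7.9 kcal/mol; the shift with the change of medium is +0.2 kcal/mol. Among the steps counted for the class, 285 in all, the shifts centre on a median of +2.0 kcal/mol, with eight of ten inside +1.1 kcal/mol to +2.9 kcal/mol; this step, itself counted, lies below that span. For a further step that belongs to this class, add 2.0 kcal/mol to its barrier in the gas phase to estimate the one in the conductor-like model of acetonitrile; the margin on that is 0.9 kcal/mol, the span's greatest distance from the median; what the margin covers is the shift's spread among the counted steps, not a model's error. This step's barrier by the rule is 7.7 kcal/mol plus 2.0 kcal/mol, which is 9.7 kcal/mol; the barrier computed in the conductor-like model of acetonitrile is 7.9 kcal/mol; the gap, 1.8 kcal/mol, lies outside the margin; had nothing been added, only 0.2 kcal/mol would lie between the two: this step is served better without the rule.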